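`CC[N:6](O)[CH:4]=O.C[CH3:8]`

On N6 of the formamide sit a formyl group, a hydroxy group and an ethyl group, and C8 of the partner, ethane, carries a methyl group and three hydrogens, among them H8: `CC[N:6](O)[CH:4]=O.C[CH3:8]>>C[CH2:8][CH:4]=O.CC[NH:6]O`. This step is classed by the bonds that change in it: a carbon-carbon bond forms, a hydrogen-nitrogen bond forms, a carbon-hydrogen bond breaks and a carbon-nitrogen bond breaks; the other members are steps that start from two molecules, taken from a public data set and computed anew, that share this pattern. For the class it counts which bonds change and which of them share an atom, nothing else in the molecules; no member has more than 10 non-hydrogen atoms. In the formamide the formyl carbon C4 is bonded to N6, to the carbonyl oxygen and to one hydrogen. N6 has three single bonds to non-hydrogen atoms and bears no hydrogen as drawn. C8 is a saturated carbon with single bonds alone, and its one carbon neighbour is the methyl carbon. Neither reactant carries a formal charge. In the step, N6-C4 breaks, which parts the formyl group from nitrogen, and H8-C8 breaks in ethane. C8-C4 forms, a new carbon-carbon bond between the ethane carbon and the formyl carbon, and N6-H8 forms, a new bond from the nitrogen to the hydrogen that ethane gives up. At the saddle point the reacting atoms C8, C4, N6 and H8 form a ring of four atoms. Propanal holds the new bond C8-C4: C4 now bears an ethyl group, the oxygen and its hydrogen. The other product, ethylhydroxylamine, has the former H8 on N6, beside the hydroxy and ethyl groups. The geometries come from B3LYP-D3(BJ)/def2-SVP; the barriers, electronic energies in the gas phase, count from the separated molecules. 72.5 kcal/mol at B3LYP-D3(BJ)/def2-SVP, 75.5 kcal/mol at ωB97M-V/def2-TZVP: this step's barrier moves by +3.0 kcal/mol between the two. The class's own record, 130 steps computed alike: a median move of +4.6 kcal/mol, eight of ten from +3.1 kcal/mol to +6.4 kcal/mol: this step lies under the lower end of that span. Add the class's median to a barrier at B3LYP-D3(BJ)/def2-SVP: in eight of ten or more of these steps the sum lay within 1.8 kcal/mol of the barrier at ωB97M-V/def2-TZVP; on a next step of the class allow for as much. On this step itself the barrier at B3LYP-D3(BJ)/def2-SVP lies 3.0 kcal/mol from the one at ωB97M-V/def2-TZVP; the median added brings it to 77.1 kcal/mol, 1.6 kcal/mol away: within the allowance; the allowance is the longer of the span's two sides from the median, so a step beyond the end nearer the median can still lie within the allowance. This step is itself among the 130 steps counted.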